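Start with me at the reactant end of the path, before any bond has started to change, and look at the whole step as drawn: `C[C:8](C)=[C:6]=O.COC(=O)OC[CH:3]=[O:5]>>COC(=O)OC[C@H:3]1[C:8](C)(C)[C:6](=O)[O:5]1`. The step drawn here, read from left to right, is a [2+2] cycloaddition of a ketene with a carbonyl compound to a beta-lactone.

What do you have in front of you at this end? Two separate molecules. On the left stands the ketene `C[C:8](C)=[C:6]=O`, a chain of three atoms held by two double bonds: C8, then C6, then the ketene oxygen. On the right stands the aldehyde `COC(=O)OC[CH:3]=[O:5]`, whose carbonyl group is C3 double-bonded to O5.

What sits on C8? Two methyl groups, beside its double bond to C6. And on C6? Nothing beyond C8 and the ketene oxygen. Now look at C3. It bears one hydrogen and a methylene group, and that methylene carries an oxygen belonging to a methyl carbonate group. So the carbonate stands close to the aldehyde carbon, with the methylene between them. O5 has C3 as its only neighbour. You will see that the carbonate group keeps all of its own bonds throughout this step.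

Which atoms meet? The new bond C8-C3 forms between the ketene carbon with the two methyl groups and the aldehyde carbon. The new bond C6-O5 forms between the middle carbon of the ketene and the aldehyde oxygen. That makes two bonds that form, and none that breaks. Meanwhile C8-C6 drops to a single bond, and C3-O5 drops to a single bond.

And what do you reach at the other end of the path? The product `COC(=O)OC[C@@H:3]1[O:5][C:6](=O)[C:8]1(C)C`, which holds a ring of four atoms. Walk round that ring and you pass C3, C8, C6 and O5, then come back to C3. C6 keeps the ketene oxygen as its carbonyl group and is now joined to O5. C8 now carries four carbons: its two methyl groups, C6 and C3. C3 keeps its hydrogen and its methylene group with the carbonate, and it now has C8 and O5 as neighbours too, drawn with one defined configuration.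

A bond's progress is the share made of its change in Wiberg bond order from end to end of the path; the energies, electronic, in the gas phase, at B3LYP-D3(BJ)/def2-SVP, count from the complex of the two partners. This step's barrier is 27.4 kcal/mol and its reaction energy -27.9 kcal/mol. The saddle point in numbers: C8-C3 2.18 Å (bond order 0.35) and C6-O5 1.95 Å (bond order 0.31). The 342 steps of its class, computed alike, have a median of 34% for how far the two forming bonds have come at the saddle point, and eight of ten lie between 29% and 41%; here it is 33% on the mean: this step lies inside that span. Up to a reaction energy of -30.7 kcal/mol, their median, these steps make up the more downhill half, with saddle points at a median of 32%; the other half at 36%: in this class the two halves do not part clearly; this step is of the less downhill half. The 87 classes computed alike, cut in three by their median reaction energies: in the most downhill third (-107.9 kcal/mol to -31.5 kcal/mol) the classes' saddle points lie at a median of 27%, in the middle third at 39%, in the third at the uphill end (-9.5 kcal/mol to +39.7 kcal/mol) at 51%; this step's class, at -30.7 kcal/mol, is of the middle third; for related steps textbooks know this direction, the more downhill the earlier the saddle point, as the Hammond postulate.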